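In the reaction as drawn, `C[C:6]1(C)[O:7][CH:4]=[C:5]1c1cc(F)cc(F)c1>>C[C:6](C)=[C:5](c1cc(F)cc(F)c1)[CH:4]=[O:7]`, two methyl groups sit on C6, a difluorophenyl group with both fluorine atoms meta to its point of attachment sits on C5, and a single hydrogen sits on C4. As drawn, from left to right, this step is a four-electron ring opening of a 2H-oxete. The reactant, `C[C:6]1(C)[O:7][CH:4]=[C:5]1c1cc(F)cc(F)c1`, contains a four-membered ring of O7, C4, C5 and C6: O7 is bonded to C4 and to C6, and C4 and C5 share the ring's double bond. C6 is the saturated ring atom, and the ring oxygen with the double bond forms an enol ether unit. The product, `C[C:6](C)=[C:5]([CH:4]=[O:7])c1cc(F)cc(F)c1`, is an open-chain unsaturated aldehyde. O7-C6 breaks, and no new pair of atoms becomes bonded. O7-C4 rises to a double bond, which gives the aldehyde group at C4. C5-C6 rises to a double bond, and C4-C5 drops to a single bond. Neither end of the alkene C5-C6 carries a hydrogen. Every barrier is taken from the reactant at its lowest located minimum; no structure was relaxed in a solvent model: each such model acts on the gas-phase geometries as they are; barriers are told in electronic energy, at B3LYP-D3(BJ)/def2-SVP. In a conductor-like polarizable continuum model of acetonitrile this step's barrier is 22.0 kcal/mol; in the SMD (solvation model based on density) continuum model of acetonitrile it is 22.1 kcal/mol; that makes a shift of +0.1 kcal/mol. With 318 steps of this class counted, this change of model moves the barrier by +0.3 kcal/mol in the median; +0.1 kcal/mol to +0.5 kcal/mol covers eight of ten steps; this step is one of the counted; it lies at the lower edge of that span. With a further step of the class in view, the barrier in the conductor-like model of acetonitrile plus 0.3 kcal/mol serves as the estimate of the one in the SMD model of acetonitrile; the margin that goes with the estimate is 0.2 kcal/mol, the farthest that the span runs from its median; the margin tells how well the one model's barrier can stand in for the other's, nothing on either model's accuracy; the margin of this class is larger than half of its median shift (0.2 kcal/mol against 0.3 kcal/mol): in eight of ten counted steps the barrier shifts the same way, by +0.1 kcal/mol at one end and +0.5 kcal/mol at the other. This step's barrier by the rule is 22.0 kcal/mol plus 0.3 kcal/mol, which is 22.3 kcal/mol; in the SMD model of acetonitrile the calculation finds 22.1 kcal/mol, and that leaves 0.2 kcal/mol, inside the margin; had nothing been added, only 0.1 kcal/mol would lie between the two: this step is served better without the rule.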